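The 4-methoxyphenyl member: `COc1ccc([C:10]2=[CH:6][C:5](=[O:3])[C:4](=[O:9])[O:1]2)cc1>>COc1ccc([C:10]([CH:6]=[C:5]=[O:3])=[O:1])cc1.[C-:4]#[O+:9]`

The difluoromethyl member: `FC(F)[C:10]1=[CH:6][C:5](=[O:3])[C:4](=[O:9])[O:1]1>>FC(F)[C:10]([CH:6]=[C:5]=[O:3])=[O:1].[C-:4]#[O+:9]`

Read from left to right, both reactions drawn here are of one class: each is a loss of carbon monoxide from a furan-2,3-dione to an alpha-oxoketene.

The only change between the two drawings is the group on C10: a 4-methoxyphenyl group in the 4-methoxyphenyl member, a difluoromethyl group in the difluoromethyl member. The 4-methoxyphenyl group is a benzene ring tied to C10 through one of its carbons, with a methoxy group at the para position; the difluoromethyl group is a single carbon carrying two fluorines and one hydrogen.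

Each reactant has a five-membered ring of one oxygen and four carbons. Going round it: O1, C4, C5, C6, C10, and back to O1. C4 carries O9 and C5 carries O3, both as carbonyl oxygens, and C6, which holds the one ring hydrogen, is double-bonded to C10.

In both members O1-C4 breaks and C4-C5 breaks, so C4 leaves the ring with O9 still attached. No bond forms between atoms that were apart. Among the atoms left behind, O1-C10 rises to a double bond, C5-C6 rises to a double bond, and C6-C10 drops to a single bond; in the part that leaves, C4-O9 rises to a triple bond.

C10 is an end of neither breaking bond. It is bonded directly to O1, an end of O1-C4, so the varied group sits next to a reacting atom.

One product is carbon monoxide, made of C4 and O9, the same in both members. The other is an open chain: the varied group on the ketone carbon C10, then C6, then C5 as the ketene carbon carrying O3.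

Electronic energy and the level B3LYP-D3(BJ)/def2-SVP hold for every barrier here; the energies in both media rest on the geometries optimised in the gas phase; at 1.0 kcal/mol or less a gap counts as too close to call; both members' barriers are counted from the reactant at its lowest located minimum.

The barriers in the gas phase are 29.2 kcal/mol for the 4-methoxyphenyl member and 23.9 kcal/mol for the difluoromethyl member; between the two lies a gap of 5.3 kcal/mol, the difluoromethyl member being the lower.

For the 4-methoxyphenyl member the barrier in a conductor-like polarizable continuum model of acetonitrile is 32.9 kcal/mol, for the difluoromethyl member it is 26.8 kcal/mol; between the two lies a gap of 6.1 kcal/mol, the difluoromethyl member being the lower.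

From the gas phase to the conductor-like model of acetonitrile the 4-methoxyphenyl member's barrier moves by +3.7 kcal/mol and the difluoromethyl member's by +2.9 kcal/mol; the gap between the two, counted as the difluoromethyl member's barrier less the 4-methoxyphenyl member's, changes from -5.3 kcal/mol to -6.1 kcal/mol, by 0.8 kcal/mol.

With 345 pairs of 238 reactions of this class counted, the same change of medium moves a barrier by 3.0 kcal/mol in the median and a pair's gap by 0.4 kcal/mol, sizes without sign; eight of ten gaps move by 0.9 kcal/mol or less; among the 196 pairs with a called gap in the gas phase the order is the same in the conductor-like model of acetonitrile for 183, the other way round for none and too close to call for 13; this pair is one of those counted.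

For a further pair of this class, the gap in the conductor-like model of acetonitrile is estimated as the gap in the gas phase, plus or minus 0.9 kcal/mol in eight cases of ten; a barrier by itself moves by 3.0 kcal/mol in the median, at least twice as far as a gap (0.4 kcal/mol); none of these numbers says how accurate the continuum model is.

With 0.8 kcal/mol, the move of this pair's gap lies within the 0.9 kcal/mol that eight of ten keep; and the order stands: the lower barrier is the difluoromethyl member's in the gas phase and in the conductor-like model of acetonitrile.

How often such an estimate holds was counted on some computed cases of the class; for further cases it may hold less often.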